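Bonds to make, reading `Cc1ccc(C)c(c1)N[C@@H](C[CH:8]=[CH2:1])C1CCCCC1.[C:6](#[N+:4][O-:7])C1CCCCC1>>[N:4]1=[C:6](C2CCCCC2)[CH2:1][C@H:8]([O:7]1)C[C@@H](C1CCCCC1)Nc1c(ccc(C)c1)C`: C1-C6 and C8-O7. No bond is drawn as breaking outright. C1-C8 becomes a single bond. C6-N4 is a triple bond on the left and a double bond on the right. N4-O7 is a single bond in both drawings, while N4 and O7 carry formal charges only on the left. Read left to right, the step is a cycloaddition of a nitrile oxide to a terminal alkene.

Now the groups around the reacting atoms. The substrate holds the alkene: C1 is the bare methylene end, and C8 carries a one-carbon link to a stereocentre with a cyclohexyl ring and an amine nitrogen. That nitrogen bears a benzene ring with two methyl groups. In the cyclohexyl nitrile oxide, C6 carries the other cyclohexyl ring. On the product side C6 is bonded to C1 and O7 to C8, so a new ring closes through C1, C6, N4, O7 and C8. That new ring is five-membered. C8 is a stereocentre in the product as drawn.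

Open questions for these notes. How long are C1-C6 and C8-O7 at the saddle point? How far have the alkene and nitrile oxide bonds changed there? Which molecule gives electrons? How high is the barrier, and where does the step finish? The origin of both energies and geometries is OrbMol v2, a neural network potential. The potential was fitted to ωB97M-V with def2-TZVPD. A small network trained on like steps at the potential's target DFT level corrected both geometries and energies.

Lengths: the saddle point has 2.18 Å for C1-C6 and 2.33 Å for C8-O7 in the transition structure. Beside those, the optimised product has C1-C6 measuring 1.50 Å at the path's product end, with a C8-O7 length of 1.45 Å in the path's last minimum.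

A note for the bond orders: GFN2-xTB provided both the charges and the Wiberg bond orders. The saddle point shows a bond order of 0.26 for C1-C6 in the transition state, with a bond order of 0.17 for C8-O7. The alkene carbons have a bond order of 1.70 for C1-C8. The nitrile oxide has a bond order of 2.11 for C6-N4, next to a bond order of 1.35 for N4-O7.

Charge, asked of the two reactants: the substrate has given up electron density at the saddle point, and the cyclohexyl nitrile oxide has taken up electron density at the saddle point.

On to the energies. For these, gas-phase electronic energy is meant, measured from the isolated molecules. This step comes with a barrier of 10.7 kcal/mol. For the product side the computation shows a -52.7 kcal/mol reaction energy, between the isolated, relaxed molecules of the two sides. A single initial conformer lies behind the barrier.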